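Two reactions, as drawn: `c1c[nH:4][cH:3][c:14]1[OH:13]>>C1=[C-:14][C@H:3]([OH:13])[NH:4][CH+]1` and `N[c:7]1[cH:15][cH:6][n:2]([CH3:8])[cH:10]1>>N[C:7]1=[CH:15][CH2:6][N+:2]([CH2-:8])=[CH:10]1`. They are the first reaction and the second reaction, in that order. Which barrier stands the higher, that of the hydroxyl shift around a pyrrole ring or that of the hydrogen shift from a ring-bound methyl group onto a ring carbon, and what happens to the gap between the two from electronic energy to free energy?

The first reaction starts from one small molecule, a pyrrole with a hydroxyl group on the ring. Its ring is aromatic and has five members: one nitrogen and four carbons. The nitrogen is N4, and it carries a hydrogen of its own. Its neighbour C3 bears one hydrogen, and the next ring atom, C14, bears the hydroxyl group, whose oxygen is O13. The two remaining ring carbons carry no labels and one hydrogen each; one of them closes the ring on C14 and the other on N4.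

What moves here is the oxygen with its hydrogen. O13-C14 breaks, and O13-C3 forms, so the hydroxyl group ends on the ring atom next door to the one it left. One bond forms and one breaks in this step, and both have O13 at one end. C14-C3 drops to a single bond, and C3-N4 drops to a single bond as well. C3 keeps its hydrogen and now has four different neighbours: that hydrogen, O13, N4 and C14. The drawing gives this new stereocentre one defined configuration.

The product is still one molecule with a five-membered ring, now drawn without aromatic bonds. C14 has lost its oxygen and carries a formal minus charge, and it has a double bond to the unlabelled carbon beside it. The unlabelled carbon beside N4 carries a formal plus charge and its one hydrogen. On one side of the ring, a single unlabelled carbon stands between the two charged atoms. N4 keeps its hydrogen, and O13 keeps its own. The whole product is neutral, and it holds two opposite charges that the reactant did not have.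

The second reaction also starts from one aromatic five-membered ring with one nitrogen and four carbons, but the substituents are others. The nitrogen N2 has no hydrogen; it carries a methyl group, whose carbon is C8, and H8 is one of the three hydrogens on C8. Ring atoms C6 and C10 flank N2, and C15 links C6 to C7. C7 bears an amino group and stands between C15 and C10. C6, C10 and C15 carry one hydrogen each.

What moves here is H8 alone. C8-H8 breaks, and C6-H8 forms, so H8 travels from the methyl group to a ring carbon, and the two carbons involved are both bonded to N2. One bond forms and one breaks in this step as well. Around the ring, N2-C6 drops to a single bond, C6-C15 drops to a single bond, C7-C10 drops to a single bond, and C15-C7 rises to a double bond.

At the end C6 carries two hydrogens, the former H8 among them, and it is a saturated ring carbon. With two hydrogens on it, C6 is no stereocentre. C8 carries two hydrogens and a formal minus charge, and it stays bonded to N2, which carries a formal plus charge and a double bond within the ring. C10 keeps its hydrogen, and the amino group on C7 comes through unchanged in the drawing. The ring is now drawn without aromatic bonds, and the product is one neutral molecule with two opposite charges, here on directly bonded atoms.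

Some things are common to the two drawings. Each reactant is a pyrrole ring with a group on a ring carbon that is one atom removed from the ring nitrogen: the hydroxyl group in the first reaction, the amino group in the second. In each product a ring carbon bonded to the ring nitrogen has become saturated, the ring keeps its five atoms, and a plus and a minus charge have appeared.

The two drawings part in what travels. In the first reaction an oxygen with its hydrogen shifts between neighbouring ring atoms; in the second a lone hydrogen shifts from outside the ring to a ring carbon. The group on the ring carbon is the travelling group in the first reaction and stays put in the second. The ring nitrogen keeps its hydrogen in one reactant and bears a methyl group in the other. The plus charge sits on a carbon in the first product and on the nitrogen in the second; the minus charge sits on a ring carbon in the first product and on a carbon outside the ring in the second. The first product has one stereocentre drawn, and the second has none.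

Set beside each other, in the second reaction a hydrogen is among the atoms whose bonds form or break, in the first reaction none is; both start from one molecule and end as one; the two are paired because their electronic barriers lie within 5.0 kcal/mol, their heavy atoms within three, they share no molecule and are not of one class.

Bonds to hydrogen can be counted straight off the reactant drawings. The first reactant has five: one on the oxygen, one on the nitrogen and three on ring carbons. The second reactant has eight: three on the methyl group, two on the amino group and three on ring carbons. The products, counted the same way, have five and eight as well.

The level is ωB97M-V/def2-TZVP on geometries from B3LYP-D3(BJ)/def2-SVP in the gas phase throughout; each barrier is counted from the minimum at the reactant end of the path. A frequency calculation at B3LYP-D3(BJ)/def2-SVP gives the zero-point and thermal terms; the temperature is 298.15 K.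

The barrier of the first reaction, kind by kind, in kcal/mol: 90.9 (electronic energy), 89.0 (with zero-point energy), 88.7 (enthalpy), 89.4 (free energy, harmonic, 1 atm), 89.4 (free energy, low modes after Grimme, 1 M). From electronic energy to free energy, the second reaction's barrier in kcal/mol reads 95.3 (electronic energy), 91.4 (zero-point energy added), 90.9 (enthalpy), 92.2 (free energy, harmonic, 1 atm), 92.0 (free energy, low modes after Grimme, 1 M).

A move of the standard state from 1 atm to 1 M changes neither free-energy barrier: one species goes in and one saddle point comes out in each reaction. Apart from the standard state, the last step moves the first reaction's barrier by 0.0 and the second's by -0.2 kcal/mol: the low modes' treatment after Grimme.

In electronic energy the second reaction's barrier is the higher by 4.4 kcal/mol, in free energy (low modes after Grimme, 1 M) by 2.6 kcal/mol: the gap has shrunk by 1.8 kcal/mol. Step by step, the first reaction's barrier less the second's changes by +2.0 with zero-point energy, by +0.2 on the way to enthalpy, by -0.6 on the way to free energy and by +0.2 kcal/mol in the last step: together +1.8 kcal/mol, from -4.4 kcal/mol in electronic energy to -2.6 kcal/mol in free energy (low modes after Grimme, 1 M); a plus raises the first reaction's barrier against the second's. The largest of the four parts is that of zero-point energy; in 74 of every 100 pairs of this kind (a hydrogen at the changing bonds in one reaction alone; both from one molecule to one) drawn as this one is, computed alike, in which one step leads at all, the same step leads; the parts of zero-point energy and of the step to free energy have opposite signs. With zero-point energy the second reaction's barrier changes by -3.9 and the first reaction's by -1.9 kcal/mol: the lower step, by 2.0 kcal/mol, is the second reaction's.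

C8-H8, which breaks, sits in the methyl group on the ring nitrogen N2. The first reaction has five modes above 2,500 cm-1 in the reactant and five at the saddle point; the second has eight and seven; in both the first count equals the number of bonds to hydrogen atoms; C8-H8, the one bond to hydrogen that breaks in the second reaction, stands beside one such mode that is missing at its saddle point; the first reaction has no bond to hydrogen that breaks and keeps every such mode. Both drawings carry bonds to hydrogen and everything else, and the modes above 2,500 cm-1 move the first reaction's barrier by -0.4 and the second's by -4.5 kcal/mol: the second reaction's part is the lower by 4.1 kcal/mol; all other modes together move the first's by -1.5 and the second's by +0.6 kcal/mol.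

The hydrogen that travels from the methyl group to the ring stands in the second drawing alone, and in this pair, as in 79 of 100 of its kind, the lower zero-point step is that of the reaction with a hydrogen among the atoms whose bonds form or break; here every pair of the kind is counted, whichever step leads, and only the two zero-point steps are compared. The modes above 2,500 cm-1 are the stretches of the bonds to hydrogen; in the second reaction the hydrogen whose bond breaks has no such stretch at the saddle point, and that stretch's zero-point energy comes off the barrier; the modes above 2,500 cm-1 put 4.1 kcal/mol between the two zero-point steps, and all other modes together take back 2.1 kcal/mol of it.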